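How high is the barrier to turning the chlorophenyl ring on this pyridone? Start with the drawing. `O=c1[nH][cH:7][c:6]([c:10]([S:2](=O)(=[O:12])[CH3:4])c1C#N)-[c:8]1[c:11]([Cl:1])ccc[cH:5]1` The moving part is C6-C8, the single bond that joins the pyridone ring to the chlorophenyl ring. The motion is the passage of two linked aromatic rings through one plane. The pyridone ring also carries a cyano group on the carbon bonded to C10, and a methylsulfonyl group sits on C10 itself. The forecast and the calculation both begin from this drawing. A neural network potential named OrbMol v2 produced both geometries and energies. Of the four atoms beside the axis, C7 bears a hydrogen, C10 bears a sulfonyl group, C5 bears a hydrogen and C11 bears a chlorine. Going through the plane brings C10 past C5 and C7 past C11. A second flat form, C10 beside C11, was left out.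

The forecaster read the flat passage named here as the gentler one, since the methylsulfonyl group on C10 slid past the small H5, the chlorine Cl1 slid past H7, and the large groups never met. The cyano-bearing carbon beside C10 looked like a buttress that held S2 in place and stopped the sulfonyl from leaning away. The forecaster took the main penalty to be a sulfonyl oxygen such as O12, or the methyl C4, pressing toward H5 while C6-C8 stretched and the rings bent. The chlorine against H7 counted as a lesser penalty, eased a little by the more open angle at C7 beside the ring nitrogen, and a weak attraction between a sulfonyl oxygen and H5 was thought to help only slightly. On those grounds the forecaster put the barrier somewhat above that of a doubly ortho-substituted biphenyl with methyl groups. For the start, the forecaster pictured rings not far from perpendicular, with the sulfonyl dominating, little conjugation across the bond, and a small tilt left over.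

Energies are gas-phase electronic energy, counted from the starting form. The computation finds a 22.8 kcal/mol barrier for this passage. A single starting conformer lies behind the barrier. For the barrier the guess was 21.0 kcal/mol, 1.8 kcal/mol too low. The end lies at 0.9 kcal/mol against the start, which counts as level. Now the shape along the path. The angle between the two ring planes reads 10° at the saddle point, against about 75° before the turn and about 80° after the turn. On the twist at the start the forecaster named 76°, which is about 1° too wide. Two contacts are worth finding on a model. At the transition state, where C10 meets C5, O12···H5 is down to 2.08 Å. At the saddle point, where C7 meets C11, H7···Cl1 is down to 2.26 Å. The sulfonyl group takes part as well. A turn about S2-C10 comes with the motion, and the torsion C4-S2-C10-C6 measures -111° at the saddle point. Look last at the axis. The torsion angle C10-C6-C8-C11 measures 163° at the saddle. The angle C6-C8-C11 moves from 122° through 126° in the transition structure to 121°. The potential was trained to match ωB97M-V with def2-TZVPD.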